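Question: how high is the barrier of the rearrangement `OC[C@H:2]([CH2:8][CH:4]=[CH2:6])[CH:9]=[CH2:1]>>OC/[CH:2]=[CH:9]/[CH2:1][CH2:6][CH:4]=[CH2:8]`, and how does that figure depend on the way it is quoted?

Read the structures as drawn. In `OC[C@H:2]([CH2:8][CH:4]=[CH2:6])[CH:9]=[CH2:1]` the carbon C2 carries a hydroxymethyl group, the vinyl group made of C9 and C1, and the allyl chain that runs through C8 and C4 to C6. Both double bonds end in a methylene group. C6-C1 forms and C8-C2 breaks. C4-C8 and C2-C9 rise to double bonds, while C6-C4 and C9-C1 drop to single bonds. The reacting atoms make a ring of six atoms at the transition state, in a chair shape. In `OC/[CH:2]=[CH:9]/[CH2:1][CH2:6][CH:4]=[CH2:8]` the hydroxymethyl group sits on an internal trans double bond, and C8 has become a terminal methylene end.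

The forecaster reasoned that the hydroxymethyl group would act like a plain alkyl substituent without conjugation to the reacting atoms. It could take a pseudo-equatorial place in the chair, the forecaster thought, so the barrier should lie close to that of the unsubstituted parent shift. The forecaster argued that trading a terminal alkene for an internal trans alkene should release energy, so the reaction was expected to be moderately exothermic.

For the energies, the level is ωB97M-V/def2-TZVP//B3LYP-D3(BJ)/def2-SVP in the gas phase and the energies are given in electronic energy, unless something else is named; a barrier is counted from the reactant at its lowest located minimum. The calculation finds a barrier of 38.6 kcal/mol in electronic energy above the reactant at its lowest located minimum at ωB97M-V/def2-TZVP//B3LYP-D3(BJ)/def2-SVP in the gas phase. On the height of the climb: the blind forecast of 34.0 kcal/mol for the barrier in electronic energy above the reactant at its lowest located minimum at ωB97M-V/def2-TZVP//B3LYP-D3(BJ)/def2-SVP in the gas phase came out 4.6 kcal/mol too low. Between the two sides there is a 0.6 kcal/mol reaction energy in electronic energy between the separate, relaxed molecules of the two sides at ωB97M-V/def2-TZVP//B3LYP-D3(BJ)/def2-SVP in the gas phase. The blind forecast of -5.0 kcal/mol for the reaction energy in electronic energy between the separate, relaxed molecules of the two sides at ωB97M-V/def2-TZVP//B3LYP-D3(BJ)/def2-SVP in the gas phase came out 5.6 kcal/mol too low.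

Now the level of theory: keeping the structures of the saddle point and of the minima on both sides as B3LYP-D3(BJ)/def2-SVP gave them, the barrier in electronic energy above the reactant at its lowest located minimum in the gas phase is 32.8 kcal/mol at B3LYP-D3(BJ)/def2-SVP, 32.4 kcal/mol at B3LYP-D3(BJ)/def2-TZVP, 33.4 kcal/mol at PBE0-D3(BJ)/def2-TZVP, 38.6 kcal/mol at ωB97X-D/def2-TZVP and 38.6 kcal/mol at ωB97M-V/def2-TZVP. Taking the shifts one at a time, set against B3LYP-D3(BJ)/def2-SVP, B3LYP-D3(BJ)/def2-TZVP//B3LYP-D3(BJ)/def2-SVP moves the barrier, counted from the reactant at its lowest located minimum, by 0.4 kcal/mol, which counts as about the same, both in electronic energy in the gas phase. Likewise, set against B3LYP-D3(BJ)/def2-SVP, PBE0-D3(BJ)/def2-TZVP//B3LYP-D3(BJ)/def2-SVP moves the barrier, counted from the reactant at its lowest located minimum, by 0.6 kcal/mol, which counts as about the same, both in electronic energy in the gas phase. By contrast, set against B3LYP-D3(BJ)/def2-SVP, ωB97X-D/def2-TZVP//B3LYP-D3(BJ)/def2-SVP raises the barrier, counted from the reactant at its lowest located minimum, by 5.8 kcal/mol, both in electronic energy in the gas phase.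

The medium comes next. For acetonitrile, going from the gas phase to a conductor-like polarizable continuum model of acetonitrile at B3LYP-D3(BJ)/def2-SVP, in electronic energy, moves the barrier, counted from the reactant at its lowest located minimum, by 0.1 kcal/mol, which counts as about the same, and going from the gas phase to the SMD (solvation model based on density) continuum model of acetonitrile at B3LYP-D3(BJ)/def2-SVP, in electronic energy, moves the barrier, counted from the reactant at its lowest located minimum, by 0.4 kcal/mol, which counts as about the same. For toluene, going from the gas phase to a conductor-like polarizable continuum model of toluene at B3LYP-D3(BJ)/def2-SVP, in electronic energy, moves the barrier, counted from the reactant at its lowest located minimum, by 0.0 kcal/mol, which counts as about the same, and going from the gas phase to the SMD (solvation model based on density) continuum model of toluene at B3LYP-D3(BJ)/def2-SVP, in electronic energy, moves the barrier, counted from the reactant at its lowest located minimum, by 0.4 kcal/mol, which counts as about the same.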